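Student: Here is the step I am stuck on, `NC(=O)c1ncn([C@@H]2S[C@H](CO)[C@@H](O)[C@H]2O)c1[C:3]#[CH:6].C1CCC([N:4]=[N+:5]=[N-:7])CC1>>NC(=O)c1ncn([C@@H]2S[C@H](CO)[C@@H](O)[C@H]2O)c1-[c:3]1[cH:6][n:7][n:5][n:4]1C1CCCCC1`; what does its transition state look like, and what does the step cost?

Tutor: At the transition state, which of the new bonds is the shorter, C6-N7 or C3-N4? Let us read the drawing carefully before we touch a number.

In kind, the step is a cycloaddition of an azide to a terminal alkyne that gives the 1,5-triazole.

Take the substrate. It has a five-membered ring with two nitrogens and a second five-membered ring that holds sulfur. C3 and C6 are the alkyne carbons. C6 carries only its hydrogen. C3 is bonded to a carbon of the nitrogen ring. That ring carbon has the amide-bearing ring carbon on one side, and on the other the ring nitrogen that bears the sulfur ring. Now the cyclohexyl azide. N4 carries the cyclohexyl group, N5 is the middle nitrogen, and N7 is the bare terminal atom. C6-N7 forms between the two atoms without a carbon group of their own on the azide or alkyne chain's far end. C3-N4 forms between the two atoms that carry the groups. In the product a new ring closes through C3, C6, N7, N5 and N4.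

Now for your second question: how high is the barrier?

Both geometries and energies come from a neural network potential named OrbMol v2. The potential imitates ωB97M-V/def2-TZVPD. Geometries and energies both carry a correction from a small network trained on like steps at the potential's target DFT level. Throughout, values are gas-phase electronic energy, counted from the partners' complex.

What, then, does the saddle point look like? C3-N4 in the transition state, 2.14 Å, is longer than C6-N7, 2.10 Å.

How much bonding do those distances carry? GFN2-xTB supplied charges and Wiberg bond orders. The saddle point shows a C6-N7 bond order of 0.32 in the transition structure and a C3-N4 bond order of 0.24.

And what remains of the bonds in the reactants that give up order? The alkyne part of the optimised structure has a C6-C3 bond order of 2.49 at the saddle. The azide chain carries an N4-N5 bond order of 1.49 beside an N5-N7 bond order of 2.05.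

For this step the calculation shows an activation barrier of 23.1 kcal/mol. The barrier starts from a single conformer and arrangement of the partners, and a lower one may exist.

And where does the step finish? The triazole product comes with an energy change of -69.4 kcal/mol, between the minima at either end.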